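`C[C:4](C)=[N+:9]=[CH-:8].C[CH2:1]C`

The bonds at stake are C8-H1, C4-C1 and C1-H1, in the reaction `C[C:4](C)=[N+:9]=[CH-:8].C[CH2:1]C>>C[C:4](C)([N:9]=[CH2:8])[CH:1](C)C`. C8-H1 forms, C4-C1 forms and C1-H1 breaks.

What do the structures say about these atoms? On the left, C4 bears two methyl groups and a double bond to N9, which carries the positive formal charge. N9 is doubly bonded to C8, which carries the negative one. The partner is propane, with H1 on its central carbon C1. So H1 passes from C1 to C8, and C1 ends up on C4 as the central carbon of an isopropyl group. The drawn product carries no formal charges: C8 is a methylene end, doubly bonded to N9, and C4-N9 drops to a single bond.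

Where do the geometries come from? The saddle point and the minima on both sides were optimised at B3LYP-D3(BJ)/def2-SVP, and each other level named below is a single point on those geometries.

What is still open is how far the barrier of this one saddle point differs from level to level, and how high it stands at each. For the energies, unless something else is named, an energy here is an electronic energy at B3LYP-D3(BJ)/def2-SVP in the gas phase, and a barrier is counted from the separated molecules.

What does the dispersion term do to this barrier? At B3LYP-D3(BJ)/def2-SVP, in electronic energy, the D3(BJ) dispersion term lowers the barrier, counted from the separated molecules, by 7.8 kcal/mol.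

What does going to M06-2X/def2-TZVP do, with another functional and another basis set? Set against B3LYP-D3(BJ)/def2-SVP, M06-2X/def2-TZVP//B3LYP-D3(BJ)/def2-SVP raises the barrier, counted from the separated molecules, by 6.2 kcal/mol, both in electronic energy in the gas phase.

And going to ωB97M-V/def2-TZVP? Set against B3LYP-D3(BJ)/def2-SVP, ωB97M-V/def2-TZVP//B3LYP-D3(BJ)/def2-SVP raises the barrier, counted from the separated molecules, by 5.3 kcal/mol, both in electronic energy in the gas phase.

How high, then, is the barrier itself at each of these levels? For the level of the geometries, the calculation finds a barrier in electronic energy above the separated molecules at B3LYP-D3(BJ)/def2-SVP in the gas phase that comes to 37.1 kcal/mol. Next comes a barrier in electronic energy above the separated molecules at B3LYP/def2-SVP//B3LYP-D3(BJ)/def2-SVP in the gas phase that comes to 44.9 kcal/mol. The third entry in the same order is a barrier in electronic energy above the separated molecules at M06-2X/def2-TZVP//B3LYP-D3(BJ)/def2-SVP in the gas phase that comes to 43.3 kcal/mol. The last single point yields a barrier in electronic energy above the separated molecules at ωB97M-V/def2-TZVP//B3LYP-D3(BJ)/def2-SVP in the gas phase that comes to 42.5 kcal/mol.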